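Two nitrones meet the same terminal alkyne, `C#Cc1ccco1`, which carries a furan ring on its internal carbon. For the cyclopropyl member the reaction as drawn is `C/[N+:7]([O-:8])=[CH:6]/C1CC1.c1coc([C:5]#[CH:3])c1>>C[N:7]1[O:8][C:5](c2ccco2)=[CH:3][C@H:6]1C1CC1`; for the 2-fluorophenyl member it is `C/[N+:7]([O-:8])=[CH:6]/c1ccccc1F.c1coc([C:5]#[CH:3])c1>>C[N:7]1[O:8][C:5](c2ccco2)=[CH:3][C@@H:6]1c1ccccc1F`. In each nitrone, C6 bears one hydrogen and the varied group, while N7 bears a methyl group and O8. Two bonds form, C6-C3 and O8-C5, and a five-membered ring closes. Along the way C6-N7 drops to a single bond and C3-C5 drops to a double bond. The one change is the group on C6, an atom that takes up a new bond.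

The forecaster reasoned that an aryl ring would lie conjugated with the carbon-nitrogen double bond of the nitrone. It expected the bending of the dipole to give up part of that conjugation. A cyclopropyl ring was expected to stabilize the flat nitrone far less, and its distortion should then be cheaper. The forecaster also reasoned that the ortho fluorine would twist the aryl ring and hinder the approach of the alkyne terminus. It judged that any pull of electrons by the fluorine would weigh less than these penalties. The forecaster concluded that the cyclopropyl nitrone would have the lower barrier, and it guessed a size for the gap.

What follows is electronic energy at ωB97M-V/def2-TZVP on geometries from B3LYP-D3(BJ)/def2-SVP in the gas phase, with each barrier counted from the separated molecules, wherever nothing else is named. On the direction of the difference, the blind forecast that the cyclopropyl member would have the lower barrier holds: the barrier in electronic energy above the separated molecules at ωB97M-V/def2-TZVP//B3LYP-D3(BJ)/def2-SVP in the gas phase for the cyclopropyl member, 13.5 kcal/mol, is lower than that for the 2-fluorophenyl member, 14.9 kcal/mol. The blind forecast of 2.0 kcal/mol for the gap by which the cyclopropyl member would lie below the other, both barriers taken in electronic energy above the separated molecules at ωB97M-V/def2-TZVP//B3LYP-D3(BJ)/def2-SVP in the gas phase, came out 0.6 kcal/mol too large, which counts as a hit. In the calculation, the barrier in electronic energy above the separated molecules at ωB97M-V/def2-TZVP//B3LYP-D3(BJ)/def2-SVP in the gas phase of the 2-fluorophenyl member lies 1.4 kcal/mol above that of the cyclopropyl member. For comparison, the barrier in electronic energy above the separated molecules at B3LYP-D3(BJ)/def2-SVP in the gas phase for the cyclopropyl member, 8.4 kcal/mol, is lower than that for the 2-fluorophenyl member, 10.8 kcal/mol.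

The changed group stands on C6, and the bond to ask about there is C6-C3. The optimised structures show lengths of 2.13 Å for C6-C3 and 2.27 Å for O8-C5 at the transition state of the cyclopropyl member, beside lengths of 2.12 Å for C6-C3 and 2.20 Å for O8-C5 at the transition state of the 2-fluorophenyl member. The bond orders are of Wiberg's kind, in the IAO basis, at B3LYP-D3(BJ)/def2-SVP. The two members are about the same in the C6-C3 distance, the share of its change in bond order that C6-C3 has made and the share of its change in bond order that O8-C5 has made, all at the transition state.

The other forming bond, O8-C5, joins the nitrone oxygen to the alkyne carbon that holds the furan ring, and O8 stands two bonds away from C6 along the nitrone. Here the two members part: O8-C5 at the transition state of the cyclopropyl member, 2.27 Å, is longer than that bond at the transition state of the 2-fluorophenyl member, 2.20 Å. On the path as a whole, the transition state is early in both members.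

The step ends in the products `CN1OC(c2ccco2)=C[C@H]1C1CC1` and `CN1OC(c2ccco2)=C[C@@H]1c1ccccc1F`. At that end of the path, the reaction energy in electronic energy between the separate, relaxed molecules of the two sides at ωB97M-V/def2-TZVP//B3LYP-D3(BJ)/def2-SVP in the gas phase for the cyclopropyl member, -52.1 kcal/mol, is lower than that for the 2-fluorophenyl member, -49.4 kcal/mol.

Does the barrier go along with a bond distance at the transition state?

In this pair the lower barrier in electronic energy above the separated molecules at ωB97M-V/def2-TZVP//B3LYP-D3(BJ)/def2-SVP in the gas phase goes with the longer O8-C5 distance at the transition state.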